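What does the structure at the top of the barrier look like for the following step? It runs `Clc1ccc(C[C:3]#[CH:8])cc1.Cl[B:4](Cl)[Cl:1]>>Clc1ccc(C/[C:3](=[CH:8]/[Cl:1])[B:4](Cl)Cl)cc1`. The step drawn here, read from left to right, is a haloboration of an alkyne, boron and the halogen adding to one side over four centres. Partner A is `[CH:8]#[C:3]Cc1ccc(Cl)cc1`, which bears C3 and C8, and partner B is `Cl[B:4](Cl)[Cl:1]`, which bears Cl1 and B4. In partner A, C3 carries a methylene group joined to a chlorinated benzene ring, and C8 carries a hydrogen. In partner B, B4 carries three chlorine atoms; one of them, Cl1, moves to C8, and two stay on boron. Two bonds form, C3-B4 and C8-Cl1, and one breaks, B4-Cl1, while the triple bond C3-C8 becomes a double bond. Several questions stay open. Do all these changes belong to one event, or does an intermediate lie between them? How stretched is B4-Cl1 when the new bonds take shape? Which partner gives up electrons on the way?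

The optimised saddle point has lengths of 1.71 Å for C3-B4 and 2.44 Å for C8-Cl1 and 1.93 Å for B4-Cl1 at the transition state. The breaking bond starts from a B4-Cl1 distance of 1.75 Å at the reactant end of the path, and the two new bonds reach a C3-B4 distance of 1.56 Å at the product end of the path and a C8-Cl1 distance of 1.73 Å. A common scale for these changes is the bond order. Charges are IAO charges and bond orders are Wiberg bond orders in the IAO basis, at B3LYP-D3(BJ)/def2-SVP. C3-B4 stands at 64% of its change in bond order at the transition state, C8-Cl1 stands at 24% of its change in bond order and B4-Cl1 stands at 33% of its change in bond order. Which bond has come furthest? C3-B4 is further along than C8-Cl1 at the transition state, and C3-B4 is further along than B4-Cl1 at the transition state. Along the path C8-Cl1 lags behind C3-B4, and along the path C8-Cl1 and B4-Cl1 change together. As for the overall course, the path has a single stage and the saddle point is central.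

Electrons move between the partners as well: partner A has given up 0.32 e of charge at the transition state, and partner B has taken up 0.32 e of charge at the transition state. Where on partner A does that show? The terminal carbon has C8 with a charge of -0.24 e at the reactant end of the path, beside C8 with a charge of 0.01 e at the transition state.

How much energy does this structure demand? Unless something else is named, barriers are counted from the separated molecules and given in electronic energy, in the gas phase, at ωB97M-V/def2-TZVP//B3LYP-D3(BJ)/def2-SVP. The calculation arrives at a barrier of 18.7 kcal/mol at ωB97M-V/def2-TZVP//B3LYP-D3(BJ)/def2-SVP in the gas phase, in electronic energy, above the separated molecules. What does each partner pay to be bent into this shape? The electronic distortion energy of partner A at B3LYP-D3(BJ)/def2-SVP in the gas phase, 18.2 kcal/mol, is smaller than that of partner B, 29.5 kcal/mol. The 18.2 kcal/mol of electronic energy to distort partner A, the 29.5 kcal/mol of electronic energy to distort partner B and the electronic interaction energy of -34.2 kcal/mol between them add up to the barrier of 13.5 kcal/mol in electronic energy above the separated molecules at B3LYP-D3(BJ)/def2-SVP in the gas phase. Where does the step end? It closes with a reaction energy of -17.1 kcal/mol at ωB97M-V/def2-TZVP//B3LYP-D3(BJ)/def2-SVP in the gas phase, in electronic energy, between the separate, relaxed molecules of the two sides.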